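How high is the barrier when a cobalt hydride hands its hydrogen to a bound alkene? The case is this one: `[CoH:1]<-1(<-[C-]#[O+])(<-[CH2:5]=[CH:3]1Cn1sc(n(c1=O)Cc1ccccc1)=O)(<-[P:4](C)(C)C)<-[C-]#[O+]>>[Co:1](<-[C-]#[O+])([C@@H:3](Cn1c(n(Cc2ccccc2)c(s1)=O)=O)[CH3:5])(<-[C-]#[O+])<-[P:4](C)(C)C`. The step is a hydride shift from cobalt to the end carbon of a bound alkene. In the starting complex Co1 bears trimethylphosphine and two carbon monoxide ligands, alongside H1 and the alkene of C3 and C5, held side-on. C3 bears a methylene that ends in a thiadiazolidinedione ring with a benzyl group on it. OrbMol v2 (a neural network potential) provided both geometries and energies; OrbMol v2 was fitted to ωB97M-V/def2-TZVPD, and a small network taught at this level on like steps corrected both geometries and energies. C5-H1 forms while Co1-H1 and Co1-C5 turn into an agostic contact. Though it is not drawn, at the end H1 and C5 are still held by Co1, an agostic contact.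

The forecaster had the structures, the type of step, the method and a remark on the start, and no number. The forecaster read a hydride opposite the phosphine in a crowded arrangement, with the alkene lying in the plane of the two carbonyls, and judged that the alkene had to turn about its axis to the metal until C3 and C5 lined up with Co1-H1, a turn it counted as part of the barrier, since back-donation fades as the alkene rotates. It reasoned that the strongly donating phosphine made the hydride electron-rich and ready to leave, while the same donation held the alkene more firmly through back-donation. It judged that the branched path set the heterocycle-bearing methylene on C3 beside the phosphine and carbonyls at some steric cost, though the terminal C5 accepted hydrogen easily, and it expected a modest barrier. For the electron-deficient alkyl product, the forecaster weighed the new carbon-hydrogen and metal-carbon bonds against the lost metal-hydrogen bond and alkene hold, allowed partial repayment from an agostic contact of the new methyl group and perhaps a ring carbonyl, and expected a slightly uphill step. It expected a tight saddle point, with H1 still near cobalt, Co1-H1 stretched only a little and the new bond to C5 still long.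

The measure is gas-phase electronic energy, from the starting minimum. The computation shows a 9.3 kcal/mol barrier. A single initial conformer lies behind the barrier. The guess for the barrier, 12.0 kcal/mol, proved 2.7 kcal/mol too high. Counted from the start, the final form is 1.6 kcal/mol higher, which leaves a return barrier of 7.7 kcal/mol. The guess for end minus start, 3.0 kcal/mol, was 1.4 kcal/mol too high.

The moving hydrogen comes first. At the saddle point C5-H1 is 1.61 Å, in the second minimum 1.15 Å. For C5-H1 at the transition state the guess came to 1.62 Å, 0.01 Å too long. Co1-H1 moves from 1.46 Å through 1.49 Å in the transition structure to 1.78 Å. The guess for Co1-H1 at the transition state, 1.53 Å, ended up 0.04 Å too long. The other contacts follow. Co1-C5 is 2.05 Å in the first minimum, 2.08 Å at the transition state and 2.23 Å in the second minimum. Co1-C3 is 2.06 Å in the transition state and 1.96 Å in the second minimum. At the transition state C3-C5 reads 1.41 Å; it is 1.40 Å in the first minimum and 1.51 Å in the second minimum. Co1-P4 is 2.21 Å in the first minimum, 2.18 Å at the saddle point and 2.20 Å in the second minimum. The angle C3-Co1-H1 measures 86° at the saddle, and the angle Co1-H1-C5 is 84° in the transition state. The alkene starts turned across the bond from Co1 to H1 and has not fully lined up at the transition state. On Co1, P4 starts opposite H1, and at the end it stands beside H1.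

All three points were calculated as singlets. Zero-point energy is not part of the electronic energies, and a hydrogen moves in this step. Forms with the ligands rearranged were not computed. No other reactive group of the molecule was examined. The remaining steps of the cycle were left out. Which carbon ends on cobalt was set by the drawing and not found by the calculation.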